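`Fc1c(F)c(F)c([C:9]([CH:5]=[C:1]=[O:8])=[O:4])c(F)c1F.C1C[C:10](=[O:6])C1>>Fc1c(F)c(F)c([C:9]2=[CH:5][C:1](=[O:8])[O:6][C:10]3(CCC3)[O:4]2)c(F)c1F`

`O=[N+]([O-])c1cccc([C:9]([CH:5]=[C:1]=[O:8])=[O:4])c1.C1C[C:10](=[O:6])C1>>O=[N+]([O-])c1cccc([C:9]2=[CH:5][C:1](=[O:8])[O:6][C:10]3(CCC3)[O:4]2)c1`

The pair shown is made of two reactions of a single class: from left to right as drawn, a [4+2] cycloaddition of an alpha-oxoketene with a carbonyl compound to a 1,3-dioxin-4-one each time.

The single change between the two structures is one aryl group: pentafluorophenyl in the pentafluorophenyl member, 3-nitrophenyl in the 3-nitrophenyl member. On the left-hand side of each reaction stand two molecules, an alpha-oxoketene and cyclobutanone. In the alpha-oxoketene, C9 bears O4 as a carbonyl oxygen and is joined through C5 to C1, which bears O8. Cyclobutanone is a ketone with a four-membered ring. Its carbonyl carbon is C10, and its oxygen is O6. On the right-hand side of each reaction stands one molecule, with a six-membered ring that holds two oxygen atoms and shares one carbon with a four-membered ring. The atoms of the new ring run C9, C5, C1, O6, C10, O4 and back to C9, and C10 is the shared carbon. In both members two bonds form: O4-C10 and C1-O6. O4-C9 drops to a single bond, C5-C1 drops to a single bond, and C10-O6 drops to a single bond, while C9-C5 rises to a double bond. The aryl group stands on C9 on both sides, so it sits on an atom whose bonds change. The five fluorine atoms of the one group and the nitro group of the other stand further off, on the aryl ring.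

Reaction energies are ranked with their signs, the more negative being the lower, and not ranked at 1.0 kcal/mol or less apart; structures are not part of the comparison: reactants and products are those of B3LYP-D3(BJ)/def2-SVP, and so are the harmonic frequencies; the level B3LYP-D3(BJ)/def2-SVP and the gas phase are common to the four reaction energies; for both members the reaction energy is taken between the separate, relaxed molecules of the two sides, right-hand side less left-hand side; the conditions behind a free energy are an ideal gas at 1 atm for each molecule, and 298.15 K; both reactions join two molecules into one; the entropy lost with the free motion of two molecules enters only the free energy, with a plus sign. The pentafluorophenyl member has a reaction energy of -31.1 kcal/mol in electronic energy, the 3-nitrophenyl member one of -30.1 kcal/mol; neither is named as the lower, since 1.0 kcal/mol is too close to call. In free energy the reaction energy of the pentafluorophenyl member is -11.4 kcal/mol and that of the 3-nitrophenyl member -9.9 kcal/mol: the pentafluorophenyl member is lower in reaction energy by 1.5 kcal/mol. The 3-nitrophenyl member's reaction energy less the pentafluorophenyl member's equals the energy of an exchange on paper, in which the 3-nitrophenyl member's reaction runs forwards and the pentafluorophenyl member's backwards. As the kind of energy changes, the pentafluorophenyl member's reaction energy shifts by +19.7 kcal/mol, the 3-nitrophenyl member's by +20.2 kcal/mol: the difference goes from +1.0 kcal/mol to +1.5 kcal/mol, a change of 0.5 kcal/mol. For 824 pairs from 468 reactions of the class, a reaction energy shifts by 19.7 kcal/mol in the median, a difference by 0.4 kcal/mol (sizes only); eight in ten differences change by 0.8 kcal/mol at most; for the 551 pairs that can be ranked in electronic energy, the ranking in free energy is the same in 498, reversed in 3 and too close to call in 50; this pair was itself counted. If a further pair from the class is to be judged, estimate the difference in free energy by the one in electronic energy; eight times out of ten the two lie within 0.8 kcal/mol; of the 551 ranked pairs the ranking survives in 498; one reaction energy alone shifts by 19.7 kcal/mol in the median, at least double the 0.4 kcal/mol of a difference; the counts compare one setting with the other and give no verdict on the harmonic treatment. Held against that rule, this pair's difference changes by 0.5 kcal/mol, within the rule's 0.8 kcal/mol; and a ranking is possible in free energy (the pentafluorophenyl member lower) but not in electronic energy.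

How often such an estimate holds was counted on some computed cases of the class; for further cases it may hold less often.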